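`C[C:9]1=[N:1]C[CH2:7][O:2]1`

N1-C7 has to be made and C7-O2 broken in `C[C:9]1=[N:1]C[CH2:7][O:2]1>>C[C:9]([N:1]1C[CH2:7]1)=[O:2]`: what does the calculation give for the barrier of this step, and what does its class say for a next step of the same kind? Sorted by what happens to the bonds, this step stands with steps that start from one molecule, from two public data sets, recomputed alike, in which likewise a carbon-nitrogen bond forms, a carbon-oxygen bond breaks, a carbon-oxygen single bond becomes a double bond and a carbon-nitrogen double bond becomes a single bond. The sorting looks at the changing bonds and at which of them share an atom, at nothing beyond in the molecule; the members hold up to 9 non-hydrogen atoms. The reactant is an oxazoline, a five-membered ring that runs from C9 through N1, an unlabelled methylene carbon, C7 and O2 back to C9. C9 stands between the two heteroatoms and carries a methyl group, with a double bond to N1 and a single bond to O2. N1 bears no hydrogen; its only other neighbour is the unlabelled methylene carbon. C7 is the second methylene carbon of the ring, bonded to O2 and to its methylene neighbour. C7 is handed over from O2 to N1: N1-C7 forms and C7-O2 breaks. C9-O2 rises to a double bond, and C9-N1 drops to a single bond. At the saddle point, N1, C7, O2 and C9 form a ring of four atoms. The product is an aziridine, with a new three-membered ring of N1, C7 and the unlabelled methylene carbon. N1 now bears an acetyl group, whose carbonyl oxygen is O2. The geometries come from B3LYP-D3(BJ)/def2-SVP; the barriers, electronic energies in the gas phase, count from the minimum at the reactant end of the path. At B3LYP/def2-SVP this step's barrier is 61.5 kcal/mol, at B3LYP-D3(BJ)/def2-SVP 61.0 kcal/mol: a move by -0.5 kcal/mol. For that change the class's median is -0.5 kcal/mol over 50 steps computed alike; eight of ten lie between -1.0 kcal/mol and -0.1 kcal/mol; this step lies inside that span. In the median the class hardly moves, by -0.5 kcal/mol: what matters is the allowance; what carries over to a next step computed alike is the barrier at B3LYP/def2-SVP plus the class's median, with an allowance of 0.5 kcal/mol, as an estimate of the barrier at B3LYP-D3(BJ)/def2-SVP: it held in eight of ten or more of these steps. For this step the sum of 61.5 kcal/mol and the median is 61.0 kcal/mol; the barrier at B3LYP-D3(BJ)/def2-SVP is 61.0 kcal/mol, 0.0 kcal/mol away, within the allowance; without the median the distance is 0.5 kcal/mol. This step is itself among the 50 steps counted.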